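Let us start with what stands on the board. The diene `C/[CH:1]=[CH:7]/[CH:5]=[CH:6]/CO` carries a methyl group on C1 and a hydroxymethyl group on C6, with C7 and C5 as the inner carbons between them. The alkene `N#C/[CH:9]=[CH:4]/Cl` has the cyano group on C9 and the chlorine on C4. In the product `C[C@@H:1]1[CH:7]=[CH:5][C@H:6](CO)[C@H:9](C#N)[C@H:4]1Cl` we see a six-membered carbocycle in which C1 is joined to C4 and C6 to C9, so the methyl-bearing carbon ends up next to the chlorine-bearing one, and the hydroxymethyl-bearing carbon next to the cyano-bearing one.

We go through the bonds. C1-C4 forms and C6-C9 forms. C1-C7 drops to a single bond, C5-C6 drops to a single bond, C4-C9 drops to a single bond, and C7-C5 rises to a double bond. At the saddle point the reacting atoms form a ring of six atoms, and the approach is endo. The saddle point and the minima on both sides come from optimisations at B3LYP-D3(BJ)/def2-SVP in the gas phase; each other level we bring in is a single point on those structures.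

What do we want to know? How high is the barrier, and by how much does the number differ when we change the level? Before any energy we fix our convention: unless something else is named, an energy here is an electronic energy at B3LYP-D3(BJ)/def2-SVP in the gas phase, and a barrier is counted from the separated molecules.

We take the shifts one level at a time. We keep the small basis set for the opening case: going from B3LYP-D3(BJ)/def2-SVP to PBE0-D3(BJ)/def2-SVP//B3LYP-D3(BJ)/def2-SVP, in electronic energy in the gas phase, lowers the barrier, counted from the separated molecules, by 1.4 kcal/mol. Next on our list, going from B3LYP-D3(BJ)/def2-SVP to M06-2X/6-311+G(d,p)//B3LYP-D3(BJ)/def2-SVP, in electronic energy in the gas phase, raises the barrier, counted from the separated molecules, by 3.4 kcal/mol. With the other basis set for that functional, going from B3LYP-D3(BJ)/def2-SVP to M06-2X/def2-TZVP//B3LYP-D3(BJ)/def2-SVP, in electronic energy in the gas phase, raises the barrier, counted from the separated molecules, by 6.4 kcal/mol. For our final level, going from B3LYP-D3(BJ)/def2-SVP to ωB97X-D/def2-TZVP//B3LYP-D3(BJ)/def2-SVP, in electronic energy in the gas phase, raises the barrier, counted from the separated molecules, by 9.1 kcal/mol.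

Now the barriers themselves, in the same order. For the geometry's own level we write down a barrier in electronic energy above the separated molecules at B3LYP-D3(BJ)/def2-SVP in the gas phase that comes to 11.4 kcal/mol. The single points then give a barrier in electronic energy above the separated molecules at PBE0-D3(BJ)/def2-SVP//B3LYP-D3(BJ)/def2-SVP in the gas phase that comes to 9.9 kcal/mol. Beside it on the board goes a barrier in electronic energy above the separated molecules at M06-2X/6-311+G(d,p)//B3LYP-D3(BJ)/def2-SVP in the gas phase that comes to 14.7 kcal/mol. Then we have a barrier in electronic energy above the separated molecules at M06-2X/def2-TZVP//B3LYP-D3(BJ)/def2-SVP in the gas phase that comes to 17.7 kcal/mol. The column closes with a barrier in electronic energy above the separated molecules at ωB97X-D/def2-TZVP//B3LYP-D3(BJ)/def2-SVP in the gas phase that comes to 20.5 kcal/mol.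

The reaction energies get their own corner. The optimised structures yield a reaction energy of -44.6 kcal/mol in electronic energy between the separate, relaxed molecules of the two sides at B3LYP-D3(BJ)/def2-SVP in the gas phase. Under it we note a reaction energy of -53.6 kcal/mol in electronic energy between the separate, relaxed molecules of the two sides at PBE0-D3(BJ)/def2-SVP//B3LYP-D3(BJ)/def2-SVP in the gas phase. Then comes a reaction energy of -48.8 kcal/mol in electronic energy between the separate, relaxed molecules of the two sides at M06-2X/6-311+G(d,p)//B3LYP-D3(BJ)/def2-SVP in the gas phase. After that we enter a reaction energy of -44.4 kcal/mol in electronic energy between the separate, relaxed molecules of the two sides at M06-2X/def2-TZVP//B3LYP-D3(BJ)/def2-SVP in the gas phase. The remaining entry is a reaction energy of -44.5 kcal/mol in electronic energy between the separate, relaxed molecules of the two sides at ωB97X-D/def2-TZVP//B3LYP-D3(BJ)/def2-SVP in the gas phase.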